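`C=C[N:9]=[N+:6]=[N-:1].C[C:5]#[C:8]c1ccco1`

Two bonds have to be made here, N9-C8 and N1-C5, and you can find both in the labelled reaction `C=C[N:9]=[N+:6]=[N-:1].C[C:5]#[C:8]c1ccco1>>C=C[n:9]1[n:6][n:1][c:5](C)[c:8]1-c1ccco1`. Nothing on the drawing is marked as breaking. Read the left side with me. In the azide `C=C[N:9]=[N+:6]=[N-:1]`, N9 carries the vinyl group, N6 is the central nitrogen with the formal positive charge, and N1 is the terminal nitrogen with the formal negative charge. In the alkyne `C[C:5]#[C:8]c1ccco1`, C5 and C8 are joined by the triple bond, C5 carries the methyl group and C8 carries the furan ring. Now the right side: `C=C[n:9]1[n:6][n:1][c:5](C)[c:8]1-c1ccco1` has a new five-membered ring made of three nitrogens and two carbons. Walk round that ring and you pass N9, N6, N1, C5 and C8 in turn, and then you are back at N9. What joins what? N9 goes to C8, the carbon with the furan ring, and N1 goes to C5, the carbon with the methyl group, so the vinyl group ends up on a ring nitrogen next to the carbon that holds the furan ring.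

The step drawn here, read from left to right, is a 1,3-dipolar cycloaddition of an azide to an alkyne.

Now you walk the path from the reactant end, and you need the ground rules for that walk. Here, the level is B3LYP-D3(BJ)/def2-SVP in the gas phase, the energies are given in electronic energy and a barrier is counted from the complex of the two partners, unless something else is named. Also, bond orders are Wiberg bond orders in the IAO basis and charges are IAO charges.

How far apart do N9 and C8 stand, and N1 and C5, at a point on the climb? At 26% of the stretch of the path in which the bonds change, the electronic energy at B3LYP-D3(BJ)/def2-SVP in the gas phase is 20.8 kcal/mol above the complex of the two partners, with N9-C8 at 2.30 Å (bond order 0.20), N1-C5 at 2.16 Å (0.27).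

Where does the transition state lie? The transition state lies at 29% of the stretch of the path in which the bonds change.

How high is the barrier? The calculation gives a barrier that comes to 21.0 kcal/mol above the complex of the two partners, in electronic energy at B3LYP-D3(BJ)/def2-SVP in the gas phase. Next to it stands a barrier that comes to 25.9 kcal/mol above the complex of the two partners, in electronic energy at ωB97M-V/def2-TZVP//B3LYP-D3(BJ)/def2-SVP in the gas phase.

How far have the two forming bonds come at the transition state? The two forming bonds have made 22% of their change in bond order at the transition state, on average: by that measure (under 40% early, over 60% late) it is early; where it lies on the way, in per cent of the stretch, is another measure.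

Along the path the bonds change in one stage.

Keep your eyes on N9 and C8, and on N1 and C5, once more as you go on along the path: at 98% of the stretch of the path in which the bonds change, the electronic energy at B3LYP-D3(BJ)/def2-SVP in the gas phase is 42.2 kcal/mol below the complex of the two partners, with N9-C8 at 1.49 Å (bond order 1.11), N1-C5 at 1.38 Å (1.28).

At 98% of that stretch the path is not yet at its end: the energy there lies 21.2 kcal/mol above the minimum at the product end of the path. The step as a whole has a -63.4 kcal/mol reaction energy between the minima at the two ends of the path, in electronic energy at B3LYP-D3(BJ)/def2-SVP in the gas phase.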